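`C[Si](C)(C)C[CH2:2][CH2:7][O:9][C:6](C)=[O:4]`

The carbon C7 carries the ester oxygen O9, and O9 is joined to the acetyl carbon C6, whose carbonyl oxygen is O4. Bonded to C7 is C2, a methylene carbon that bears H2 and also a trimethylsilylmethyl group. The step is drawn as `C[Si](C)(C)C[CH2:2][CH2:7][O:9][C:6](C)=[O:4]>>C[C:6]([OH:4])=[O:9].C[Si](C)(C)C[CH:2]=[CH2:7]`. The step drawn here, read from left to right, is an ester pyrolysis (syn elimination of an acid from a carboxylic or carbonic ester). Read from the drawing, H2 passes from C2 to O4: the H2-O4 bond forms, H2-C2 breaks and C7-O9 breaks. In the same step, C2-C7 rises to a double bond, O9-C6 rises to a double bond and C6-O4 drops to a single bond. The atoms H2, C2, C7, O9, C6 and O4 make up a ring of six atoms at the transition state.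

How high does this saddle point stand? From which point is that height counted? How far does the number move when the level of theory changes on the same geometries, and how far when a continuum solvent enters? Unless something else is named, an energy here is an electronic energy at ωB97M-V/def2-TZVP on geometries from B3LYP-D3(BJ)/def2-SVP in the gas phase, and a barrier is counted from the reactant at its lowest located minimum. The calculation gives the step a barrier of 52.5 kcal/mol in electronic energy above the reactant at its lowest located minimum at ωB97M-V/def2-TZVP//B3LYP-D3(BJ)/def2-SVP in the gas phase.

The path of this step also has a minimum of its own at the reactant end, and this is a second possible zero. The same saddle point then has a barrier of 51.9 kcal/mol in electronic energy above the minimum at the reactant end of the path at ωB97M-V/def2-TZVP//B3LYP-D3(BJ)/def2-SVP in the gas phase.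

A change of level is the next variation: the barrier in electronic energy above the reactant at its lowest located minimum in the gas phase, always with the saddle point and the minima on both sides as optimised at B3LYP-D3(BJ)/def2-SVP, comes to 48.9 kcal/mol at B3LYP-D3(BJ)/def2-SVP, 51.2 kcal/mol at B3LYP-D3(BJ)/6-31G(d), 58.8 kcal/mol at M06-2X/6-31G(d) and 52.5 kcal/mol at ωB97M-V/def2-TZVP. The level of the geometries serves as the reference for two comparisons. Set against B3LYP-D3(BJ)/def2-SVP, B3LYP-D3(BJ)/6-31G(d)//B3LYP-D3(BJ)/def2-SVP raises the barrier, counted from the reactant at its lowest located minimum, by 2.3 kcal/mol, both in electronic energy in the gas phase. Likewise, set against B3LYP-D3(BJ)/def2-SVP, M06-2X/6-31G(d)//B3LYP-D3(BJ)/def2-SVP raises the barrier, counted from the reactant at its lowest located minimum, by 9.9 kcal/mol, both in electronic energy in the gas phase.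

Solvent comes last, with two solvents in two continuum models each. Going from the gas phase to a conductor-like polarizable continuum model of acetonitrile at B3LYP-D3(BJ)/def2-SVP, in electronic energy, moves the barrier, counted from the reactant at its lowest located minimum, by 0.8 kcal/mol, which counts as about the same. In the second model of that solvent, going from the gas phase to the SMD (solvation model based on density) continuum model of acetonitrile at B3LYP-D3(BJ)/def2-SVP, in electronic energy, moves the barrier, counted from the reactant at its lowest located minimum, by 0.7 kcal/mol, which counts as about the same. Turning to the other solvent, going from the gas phase to a conductor-like polarizable continuum model of toluene at B3LYP-D3(BJ)/def2-SVP, in electronic energy, moves the barrier, counted from the reactant at its lowest located minimum, by 0.5 kcal/mol, which counts as about the same. Its second model closes the series: going from the gas phase to the SMD (solvation model based on density) continuum model of toluene at B3LYP-D3(BJ)/def2-SVP, in electronic energy, moves the barrier, counted from the reactant at its lowest located minimum, by 0.5 kcal/mol, which counts as about the same.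

Where does the step lead? The step has a reaction energy in electronic energy between the minima at the two ends of the path at ωB97M-V/def2-TZVP//B3LYP-D3(BJ)/def2-SVP in the gas phase that comes to 8.6 kcal/mol. The step also has a reaction energy in electronic energy between the minima at the two ends of the path at B3LYP-D3(BJ)/def2-SVP in the gas phase that comes to 9.2 kcal/mol.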